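`C[C@H:8]1[CH:3]=[C:2](c2ccccc2Cl)[CH2:6][N:7]=[N:1]1`

A methyl group and one hydrogen sit on C8, two hydrogens sit on C6, and a chlorophenyl group sits on C2 in the reaction `C[C@H:8]1[CH:3]=[C:2](c2ccccc2Cl)[CH2:6][N:7]=[N:1]1>>C/[CH:8]=[CH:3]/[C:2](c1ccccc1Cl)=[CH2:6].[N:7]#[N:1]`. The step drawn here, read from left to right, is a retro-Diels-Alder loss of dinitrogen from a 3,6-dihydropyridazine to a diene.

The reactant `C[C@H:8]1[CH:3]=[C:2](c2ccccc2Cl)[CH2:6][N:7]=[N:1]1` is a six-membered ring of four carbons and two nitrogens. Around the ring, N1 is joined to C8, C8 to C3, C3 to C2, C2 to C6, C6 to N7, and N7 back to N1. Two double bonds stand in the ring as drawn, one between N1 and N7 and the other between C3 and C2. C3 bears one hydrogen. C8 and C6 are the two saturated ring carbons, and each stands between a ring nitrogen and a carbon of the carbon-carbon double bond. C8 is a stereocentre, drawn with a defined configuration. The chlorine of the aryl group stands on the ring carbon next to the point of attachment to C2, and no bond of that aryl group changes.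

Two ring bonds break, C8-N1 and C6-N7, and this opens the ring. N7 and N1 leave as dinitrogen, `[N:7]#[N:1]`, and N7-N1 rises to a triple bond. C8-C3 rises to a double bond, C2-C6 rises to a double bond, and C3-C2 drops to a single bond. The new organic product `[CH2:6]=[C:2](/[CH:3]=[CH:8]/C)c1ccccc1Cl` is an open chain: C8 bears the methyl group on a double bond drawn trans and is no longer a stereocentre, and C6 is a terminal methylene.

The geometries come from B3LYP-D3(BJ)/def2-SVP; the barriers, electronic energies in the gas phase, count from the reactant at its lowest located minimum. +1.1 kcal/mol: by so much this step's barrier moves from M06-2X/def2-TZVP, 12.2 kcal/mol, to ωB97M-V/def2-TZVP, 13.3 kcal/mol. In its class, 326 steps computed alike, the same change comes to +1.1 kcal/mol in the median and to between +0.9 kcal/mol and +1.5 kcal/mol in eight of ten: this step lies inside that span. In eight of ten or more of these steps the class's median, added to the barrier at M06-2X/def2-TZVP, gave the barrier at ωB97M-V/def2-TZVP to within 0.4 kcal/mol: on a next step of the class computed alike allow for that much. Held against this step: the sum, 13.3 kcal/mol, lies 0.0 kcal/mol from the barrier at ωB97M-V/def2-TZVP, 13.3 kcal/mol: inside the allowance.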